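`CO[C@@:8]12[CH:9]=[CH:5][C@@H:4]([CH2:10][CH2:1]1)[C:3](C#N)=[C:11]2C`

Look at the two bridgehead carbons of the reactant. C8 carries a methoxy group, and its neighbour C11 carries a methyl group. C4 carries one hydrogen, and its neighbour C3 carries the cyano group. C3 and C11 share a double bond, and so do C9 and C5, while C10 and C1 form a saturated bridge between C4 and C8. Here is the step as drawn: `CO[C@@:8]12[CH:9]=[CH:5][C@@H:4]([CH2:10][CH2:1]1)[C:3](C#N)=[C:11]2C>>CO[c:8]1[cH:9][cH:5][cH:4][c:3](C#N)[c:11]1C.[CH2:10]=[CH2:1]`. The step drawn here, read from left to right, is a retro-Diels-Alder loss of an alkene from a bicyclooctadiene to an arene.

What must change? Two bonds break, C8-C1 and C4-C10. C10-C1 rises to a double bond as the bridge leaves as the alkene. The carbons C8, C9, C5, C4, C3 and C11 stay behind as the ring of the arene.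

What would you forecast from these structures alone? One would expect a single transition state in which both bonds lengthen, with no intermediate on the way. The two bonds would differ, though. The forecaster reasoned that the oxygen lone pair of the methoxy group could donate into C8 as C8-C1 stretches. It reasoned that the cyano group next to C4 would do little for C4, so C8-C1 should change before C4-C10. The forecaster thought that the gain of a benzene ring should keep the transition state from lying late. Both bonds would still have to stretch before that gain was felt, so the transition state was expected to be central. The forecaster argued that the ring gain and the methoxy group should both lower the barrier.

Now you can follow the path itself. Here the level is B3LYP-D3(BJ)/def2-SVP in the gas phase, energies are told in electronic energy and a barrier is measured from the minimum at the reactant end of the path, save where something else is named. The bond orders are of Wiberg's kind, in the IAO basis.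

Keep your eye on C8-C1 and C4-C10. 26% into the stretch of the path in which the bonds change, the electronic energy at B3LYP-D3(BJ)/def2-SVP in the gas phase stands at 21.0 kcal/mol above the minimum at the reactant end of the path; C8-C1 is 2.01 Å long (bond order 0.63), C4-C10 is 1.80 Å long (0.78).

Where does the transition state lie? The transition state lies at 45% of the stretch of the path in which the bonds change. The blind forecast that the transition state would be central holds: at the transition state the two breaking bonds stand, on average, at 51% of their change in bond order; under 40% counts as early and over 60% as late, so it is central; the per cent of the stretch measures something else, the place on the way.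

How high is it? The calculation puts the climb at a 33.7 kcal/mol barrier at ωB97M-V/def2-TZVP//B3LYP-D3(BJ)/def2-SVP in the gas phase, in electronic energy, above the minimum at the reactant end of the path. Beside that figure stands a 26.8 kcal/mol barrier at B3LYP-D3(BJ)/def2-SVP in the gas phase, in electronic energy, above the minimum at the reactant end of the path. The blind forecast of 33.0 kcal/mol for the barrier in electronic energy above the minimum at the reactant end of the path at B3LYP-D3(BJ)/def2-SVP in the gas phase was 6.2 kcal/mol too high.

How do the bonds change along the way? The blind forecast that the path would run in one stage holds: along the path the bonds change in one stage.

And what of C8-C1 against C4-C10? C8-C1 has made half of its change by 40% of the stretch of the path in which the bonds change, and C4-C10 has made half of its change by 47% of that stretch. The blind forecast that C8-C1 would change before C4-C10 along the path has the numbers leaning in its favour: they put C8-C1 ahead, though not by enough on every measure for a firm call.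

Then return to C8-C1 and C4-C10 once more. 76% into the stretch of the path in which the bonds change, the electronic energy at B3LYP-D3(BJ)/def2-SVP in the gas phase stands at 15.8 kcal/mol above the minimum at the reactant end of the path; C8-C1 is 2.45 Å long (bond order 0.11), C4-C10 is 2.36 Å long (0.14).

At 76% of that stretch the path is not yet at its end: the energy there lies 23.1 kcal/mol above the minimum at the product end of the path. For the whole step the calculation finds a -7.3 kcal/mol reaction energy at B3LYP-D3(BJ)/def2-SVP in the gas phase, in electronic energy, between the minima at the two ends of the path.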